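How do I read this step from its structures, atom by atom?

Start with what sits on the reacting atoms in `c1ccc(/[CH:9]=[CH:6]/[CH:8]=[CH:3]/COC[CH:1]=[CH2:4])nc1>>c1ccc([C@@H:9]2[CH2:4][C@H:1]3COC[C@@H:3]3[CH:8]=[CH:6]2)nc1`. C9 carries a pyridine ring, joined through the ring carbon next to the nitrogen. C3 carries a methylene group, and that group leads through an ether oxygen and a second methylene group to C1. C4 is a methylene end, while C1, C6 and C8 each carry one hydrogen.

The step drawn here, read from left to right, is an intramolecular Diels-Alder reaction.

The reactant is a single open chain. The four carbons C9, C6, C8 and C3 make up its conjugated diene, with double bonds at C6-C9 and C3-C8. The alkene C1-C4 stands at the far end of the ether link. The product has two rings that share C1 and C3. One is a six-membered carbon ring made of C9, C4, C1, C3, C8 and C6, and the other is a five-membered ring that holds the oxygen.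

Two bonds form. C3-C1 closes the five-membered ring, and C9-C4 joins the carbon with the pyridine ring to the methylene end, which closes the six-membered ring. Three double bonds are gone: C1-C4, C3-C8 and C6-C9 each drop to a single bond. C8-C6 rises to a double bond, the only one in the new carbon ring, and it stands next to C9.

By reaction energy is meant the difference between the reactant and the product, each at its lowest located minimum; electronic energies in the gas phase are used throughout; one set of geometries, optimised at B3LYP-D3(BJ)/def2-SVP, serves both levels. From B3LYP-D3(BJ)/def2-SVP to B3LYP-D3(BJ)/def2-TZVP this step's reaction energy goes from -26.5 kcal/mol to -22.0 kcal/mol, a shift of +4.5 kcal/mol. Among the 360 steps counted for this class, shifts run from +5.0 kcal/mol to +7.9 kcal/mol in eight cases of ten, with a median of +6.1 kcal/mol; among those counted, this step lies under that span. For a further step in this class, its reaction energy at B3LYP-D3(BJ)/def2-SVP plus 6.1 kcal/mol stands for the one at B3LYP-D3(BJ)/def2-TZVP; the margin is 1.8 kcal/mol, as far as that span reaches from the median; the margin tells how well the one level can stand in for the other in this class, not how accurate either is. This step by the rule: -26.5 kcal/mol plus 6.1 kcal/mol comes to -20.4 kcal/mol; the value computed at B3LYP-D3(BJ)/def2-TZVP is -22.0 kcal/mol; 1.6 kcal/mol apart, inside the margin; a step beyond the span's end nearer the median can still lie inside the margin, which is the span's longer side. With the geometries unchanged, a better level, ωB97M-V/def2-TZVP, gives this step a reaction energy of -33.0 kcal/mol.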